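Take the step `COC[N:6]=[N+:5]=[N-:3].Clc1cccc([C:9]#[CH:4])c1>>COC[n:6]1[n:5][n:3][c:9](-c2cccc(Cl)c2)[cH:4]1`: the bonds to make are N6-C4 and N3-C9, and every link already drawn stays, with nothing to break. As drawn, from left to right, this step is a 1,3-dipolar cycloaddition of an azide to an alkyne. Partner A is `COC[N:6]=[N+:5]=[N-:3]`, which bears N3, N5 and N6, and partner B is `[CH:4]#[C:9]c1cccc(Cl)c1`, which bears C4 and C9.

Now look at what sits on the reacting atoms. N6 carries the methoxymethyl group, C9 carries the chlorophenyl ring, and C4 carries a hydrogen. In the product you can count a ring of five atoms: N6, N5, N3, C9 and C4. So what do you need to ask? Do the two new bonds grow at one pace, or does one of them run ahead? Which partner gives electrons? How high is the climb, and where does the step end?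

Start with the geometry. The optimised saddle point has a single imaginary frequency of 407i cm-1, and there you find N6-C4 at 2.14 Å and N3-C9 at 2.27 Å at the transition state. Compare the finished ring, which has N6-C4 at 1.36 Å at the product end of the path and N3-C9 at 1.37 Å.

How far has each bond come? The charges are IAO charges and the bond orders are of Wiberg's kind, in the IAO basis, at B3LYP-D3(BJ)/def2-SVP. N6-C4 has made 24% of its change in bond order at the transition state, and N3-C9 has made 20% of its change in bond order. At the transition state, N6-C4 and N3-C9 are about equally far along, and the saddle point is early. The path runs in one stage. And the bonds of the two partners themselves? The saddle point shows a bond order of 2.49 for C4-C9 at the transition state, beside a bond order of 1.43 for N6-N5 and a bond order of 2.17 for N5-N3.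

Which partner gives electrons? In the calculation, partner A has given up 0.03 e of charge at the transition state, and partner B has taken up 0.03 e of charge at the transition state. Between the frontier orbitals, the gap from the HOMO of partner A to the LUMO of partner B at B3LYP-D3(BJ)/def2-SVP, 5.9 eV, and the gap from the HOMO of partner B to the LUMO of partner A at B3LYP-D3(BJ)/def2-SVP, 5.9 eV, are about the same.

Now you can turn to the energies. The setting, unless another is named: electronic energy, ωB97M-V/def2-TZVP//B3LYP-D3(BJ)/def2-SVP, the gas phase, with a barrier measured from the complex of the two partners. How high is the climb? The calculation gives a barrier that comes to 23.7 kcal/mol in electronic energy above the complex of the two partners at ωB97M-V/def2-TZVP//B3LYP-D3(BJ)/def2-SVP in the gas phase. And where does the step end? The computed path comes out with a -69.8 kcal/mol reaction energy in electronic energy between the minima at the two ends of the path at ωB97M-V/def2-TZVP//B3LYP-D3(BJ)/def2-SVP in the gas phase.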